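`C/[N:11]=[N:9]/[NH2:14].CO[CH:13]=[CH2:2]>>CO[C@@H:13](/[N+:9](=[N:11]\C)[NH-:14])[CH3:2]` is the first reaction, and `O=[CH:4][NH:8]O.N[CH:12]=[O:1]>>N[C@H:12]([O:1][CH:4]=O)[NH:8]O` is the second reaction. Each is an addition of one small nitrogen compound across a double bond of another molecule, and the two share no molecule.

Two molecules go into the first reaction. One is `C/[N:11]=[N:9]/[NH2:14]`, a triazene: a chain of three nitrogen atoms in which N11 bears a methyl group, N11 and N9 are joined by a double bond, and N9 is joined by a single bond to the terminal amino nitrogen N14. H14 is one of the two hydrogen atoms on N14. The other is `CO[CH:13]=[CH2:2]`, methyl vinyl ether, in which C13 bears the methoxy group and one hydrogen atom and is joined by a double bond to the methylene end C2. Counted off the drawings, the triazene has five bonds to hydrogen, three in the methyl group and two on N14. The ether has six, three in the methoxy group, one on C13 and two on C2.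

Two bonds form and one breaks. The middle nitrogen of the chain becomes attached to the carbon that bears the methoxy group: C13-N9 forms. The hydrogen leaves the amino group, N14-H14 breaks, and it arrives at the methylene end, where C2-H14 forms. The double bond of the ether, C13-C2, drops to a single bond. N9 and N11 are drawn with a double bond on both sides of the arrow.

In the product `CO[C@@H:13](/[N+:9](=[N:11]\C)[NH-:14])[CH3:2]` C2 has become a methyl group, and C13 is a carbon with four different neighbours: the methoxy group, the methyl group, a hydrogen atom and N9. N9 now has three neighbours and is drawn with a positive formal charge; N14, left with one hydrogen atom, is drawn with a negative one. The starting molecules are drawn free of formal charge.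

The level is ωB97M-V/def2-TZVP on geometries from B3LYP-D3(BJ)/def2-SVP in the gas phase throughout; each barrier is counted from the separated molecules. Temperature 298.15 K; zero-point and thermal terms from a frequency calculation at B3LYP-D3(BJ)/def2-SVP. From electronic energy to free energy, the first reaction's barrier in kcal/mol reads 37.8 (electronic energy), 36.1 (zero-point energy added), 35.6 (enthalpy), 47.6 (free energy, harmonic, 1 atm), 46.3 (free energy, low modes after Grimme, 1 M).

The second reaction also takes in two molecules. `O=[CH:4][NH:8]O` is a formamide whose nitrogen N8 bears a hydroxyl group next to its one hydrogen atom; the formyl carbon C4 bears a hydrogen atom and a carbonyl oxygen and is joined to N8 by the amide bond. `N[CH:12]=[O:1]` is formamide itself: C12 bears an amino group and a hydrogen atom and is joined by a double bond to O1. Each of the two molecules has three bonds to hydrogen: one on carbon, one on nitrogen and one on oxygen in the hydroxylated amide, one on carbon and two on nitrogen in formamide.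

Here the amide bond of one molecule is opened across the carbonyl group of the other. N8-C4 breaks. N8-C12 forms and C4-O1 forms, and the carbonyl bond C12-O1 drops to a single bond. The reacting atoms N8, C12, O1 and C4 form a ring of four atoms at the saddle point. Every hydrogen atom stays on the atom that held it at the start.

In the product `N[C@H:12]([O:1][CH:4]=O)[NH:8]O` the formyl group has moved from nitrogen to oxygen: C4, still with its own carbonyl oxygen, is now an ester carbon bound to O1. C12 has become a carbon with four single bonds, to the amino group, to a hydrogen atom, to O1 and to N8, which keeps its hydroxyl group. The product is drawn free of formal charge.

The barrier of the second reaction, kind by kind, in kcal/mol: 34.7 (electronic energy), 37.0 (with zero-point energy), 35.5 (enthalpy), 49.7 (free energy, harmonic, 1 atm), 48.0 (free energy, low modes after Grimme, 1 M). Moving the standard state from 1 atm to 1 M lowers both free-energy barriers by 1.9 kcal/mol at 298.15 K (RT ln 24.46): in each reaction two molecules become one saddle point. The low modes' treatment after Grimme moves the first reaction's barrier by about +0.5 and the second's by about +0.2 kcal/mol in the last step, apart from the standard state.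

Placed next to each other, the drawings have several things in common. In each, a nitrogen atom of one molecule becomes bound to a carbon atom of the other, a double bond at that carbon is drawn single in the product, and that carbon ends up with four different neighbours. They also part in several ways. A pair of formal charges appears in the product of the first reaction alone. The double bond taken up lies between two carbon atoms in the first reaction and is a carbonyl group in the second. The group handed over is a hydrogen atom in the first reaction and a formyl group in the second. On the count of molecules and on the hydrogen, one or more of the bonds that form or break in the first reaction end at a hydrogen atom, in the second reaction none does; both start from two molecules and end as one.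

With the hydrogen transfer held against the formyl transfer, the first reaction's barrier is the higher by 3.1 kcal/mol in electronic energy and the lower by 1.7 kcal/mol in free energy (low modes after Grimme, 1 M): the two have changed places. For the same two transfers, the calculation finds that zero-point energy shifts the first reaction's barrier by -1.7 and the second reaction's by +2.3 kcal/mol; 4.0 kcal/mol lies between the two steps, and the lower one is the first reaction's. Counted against the bonds to hydrogen in the drawings, above 2,500 cm-1 the first reaction has eleven modes in the two separate molecules and ten at the saddle point, the second six and six; in both the first count equals the number of bonds to hydrogen atoms. Of the bonds to hydrogen, one breaks on the way from the triazene to its product, and the modes above 2,500 cm-1 move the first reaction's barrier by -5.3 and the second's by -0.9 kcal/mol: the first reaction's part is the lower by 4.4 kcal/mol; all other modes together move the first's by +3.6 and the second's by +3.2 kcal/mol. In the present pair, as in 72 of 100 pairs of this kind, the reaction with a hydrogen among the atoms whose bonds form or break has the lower zero-point step. The modes above 2,500 cm-1 are the stretches of the bonds to hydrogen; in the first reaction the one such bond that breaks has no stretch of that kind at the saddle point: it has become the motion over the barrier, which carries no zero-point energy: so the first reaction's barrier with zero-point energy falls. The triazene addition has relatives of its own type: among the 121 reactions from two molecules, where a hydrogen goes from nitrogen to carbon, the zero-point step has a median of -0.2 and its first and last tenth at -1.4 and +0.7 kcal/mol: the first reaction's, -1.7 kcal/mol, lies below the first. Likewise for the formyl transfer, the second reaction's zero-point step, +2.3 kcal/mol, lies at the last tenth of the 346 reactions from two molecules with no hydrogen among the atoms whose bonds form or break, whose changing bonds close a ring of four: median +1.3, first and last tenth +0.5 and +2.3 kcal/mol.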